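`CC(C)(C)[c:9]1[n:2][s:7][c:3](=O)[o:5]1>>CC(C)(C)[C:9]#[N+:2][S-:7].O=[C:3]=[O:5]`

`COc1ccc(-[c:9]2[n:2][s:7][c:3](=O)[o:5]2)cc1>>COc1ccc([C:9]#[N+:2][S-:7])cc1.O=[C:3]=[O:5]`

Read from left to right, both reactions drawn here are of one class: each is a loss of carbon dioxide from a 1,3,4-oxathiazol-2-one to a nitrile sulfide.

Common to both reactions is the heterocycle, a ring of five atoms running C9, N2, S7, C3, O5 and back to C9, with a double bond between C9 and N2 and a carbonyl oxygen outside the ring on C3. The same two ring bonds break in each reaction: C9-O5 and S7-C3. No bond forms between atoms that were apart in the reactant. Within the two fragments that separate, C9-N2 rises to a triple bond and C3-O5 rises to a double bond, while N2 stays bonded to S7. C3, O5 and the carbonyl oxygen make up the product carbon dioxide. C9, N2 and S7 make up the nitrile sulfide, drawn with a formal positive charge on N2 and a formal negative charge on S7. The one thing changed is the group on C9, which stays there in the product. In the tert-butyl member, C9 bears the quaternary carbon of a tert-butyl group, which carries three methyl groups. In the 4-methoxyphenyl member, C9 bears a carbon of a benzene ring, with a methoxy group para to that position. Either way the changed group stands directly on C9, an atom that loses its bond to O5.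

The zero of both barriers is the reactant at its lowest located minimum; the geometries come from B3LYP-D3(BJ)/def2-SVP for both kinds of energy, the harmonic frequencies from the same level; two barriers that lie 1.0 kcal/mol or less apart count as too close to call; all barriers here come from one level, B3LYP-D3(BJ)/def2-SVP, in the gas phase; to get the zero-point-corrected energy, the harmonic vibrations' zero-point energy is added to the electronic energy.

For the tert-butyl member the barrier in electronic energy is 32.1 kcal/mol, for the 4-methoxyphenyl member it is 33.4 kcal/mol; the tert-butyl member's is the lower by 1.3 kcal/mol.

In the zero-point-corrected energy, the tert-butyl member has a barrier of 30.1 kcal/mol and the 4-methoxyphenyl member one of 31.3 kcal/mol; the tert-butyl member's is the lower by 1.2 kcal/mol.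

The tert-butyl member's barrier moves by -2.0 kcal/mol from electronic energy to the zero-point-corrected energy, the 4-methoxyphenyl member's by -2.1 kcal/mol; the gap between the two, counted as the 4-methoxyphenyl member's barrier less the tert-butyl member's, changes from +1.3 kcal/mol to +1.2 kcal/mol, by 0.1 kcal/mol.

Taking the counted pairs of the class together, 189 pairs of 157 reactions, a gap moves by 0.1 kcal/mol in the median where a barrier moves by 2.1 kcal/mol (sizes alone), and by 0.1 kcal/mol or less in eight pairs of ten; where the gap is called in electronic energy, in 73 pairs, the order holds in the zero-point-corrected energy in 69, turns in none and is too close to call in 4; this pair is among those counted.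

If a further pair of this class is in question, the gap in the zero-point-corrected energy is usually found within 0.1 kcal/mol of the gap in electronic energy; the barriers themselves move at least twice as far: 2.1 kcal/mol in the median against 0.1 kcal/mol; how true the harmonic treatment is lies outside these numbers.

The gap of this pair moves by 0.1 kcal/mol, which lies within the 0.1 kcal/mol that covers eight cases of ten; the order of the two holds, with the tert-butyl member the lower in electronic energy as in the zero-point-corrected energy.

How often such an estimate holds was counted on some computed cases of the class; for further cases it may hold less often.

Outside that comparison, on the same geometries, the more reliable ωB97M-V/def2-TZVP gives electronic barriers of 38.3 kcal/mol for the tert-butyl member and 40.5 kcal/mol for the 4-methoxyphenyl member.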